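When the five-membered ring of `O=S1(=O)CC(C(F)(F)F)=C[C@H]1c1ccccc1` gives up sulfur dioxide, how far apart are the barriers to the E-alkene and to the Z-alkene?

The labelled structure `O=[S:4]1(=O)[CH2:2][C:8](C(F)(F)F)=[CH:9][C@H:5]1c1ccccc1` shows what has to happen. S4 carries two oxygens and is bonded to the methylene carbon C2 and to C5. C5 bears the phenyl group and one hydrogen, C8 bears the trifluoromethyl group, and C8 is double-bonded to C9. Both ring bonds to sulfur have to go: C2-S4 breaks and C5-S4 breaks. The atoms C2, C8, C9 and C5 remain as a chain of four carbons. In that chain C2-C8 rises to a double bond, C9-C5 rises to a double bond, and C8-C9 drops to a single bond.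

The list of changing bonds is identical on both branches, and the fork lies in the name of the alkene. One branch is `O=[S:4]1(=O)[CH2:2][C:8](C(F)(F)F)=[CH:9][C@H:5]1c1ccccc1>>O=[S:4]=O.FC(F)(F)[C:8](=[CH2:2])/[CH:9]=[CH:5]/c1ccccc1`, the other `O=[S:4]1(=O)[CH2:2][C:8](C(F)(F)F)=[CH:9][C@H:5]1c1ccccc1>>O=[S:4]=O.FC(F)(F)[C:8](=[CH2:2])/[CH:9]=[CH:5]\c1ccccc1`. Each releases the same small molecule, `O=S=O`. In the E-alkene `[CH2:2]=[C:8](/[CH:9]=[CH:5]/c1ccccc1)C(F)(F)F`, the phenyl group and C8 stand on opposite sides of the new double bond between C9 and C5. In the Z-alkene `C=C(/C=C\c1ccccc1)C(F)(F)F`, they stand on the same side of it.

Three questions are open. At each transition state, which of the two bonds to S4 has come further? How high is each barrier? And in what do the two transition states differ?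

By bond order is meant the Wiberg bond order in the IAO basis, by charge the IAO charge, at B3LYP-D3(BJ)/def2-SVP. Take the branch to the E-alkene: C5-S4 is further along than C2-S4 at the E-alkene transition state. The branch to the Z-alkene faces the same question: C5-S4 is further along than C2-S4 at the Z-alkene transition state. As for the place of the saddle point along the reaction, the transition state is central in both paths.

The heights come next. Energies are given in electronic energy at ωB97M-V/def2-TZVP//B3LYP-D3(BJ)/def2-SVP in the gas phase, unless something else is named, and a barrier is counted from the reactant at its lowest located minimum. One reactant feeds both branches, and going from the E-alkene path to the Z-alkene path raises the barrier in electronic energy above the reactant at its lowest located minimum at ωB97M-V/def2-TZVP//B3LYP-D3(BJ)/def2-SVP in the gas phase by 5.0 kcal/mol, from 30.4 kcal/mol to 35.4 kcal/mol. On these figures, the E-alkene path is favoured over the Z-alkene path, of the paths computed.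

What differs at the two saddle points? The bond from S4 to the methylene carbon is one place to look: the share of its change in bond order that C2-S4 has made at the Z-alkene transition state, 49%, is larger than that at the E-alkene transition state, 43%. The sulfur atom itself is another: the charge on S4 at the E-alkene transition state, 1.52 e, is more positive than that at the Z-alkene transition state, 1.49 e. For the second bond to sulfur and for the two carbon ends of the chain, the two paths are about the same in the share of its change in bond order that C5-S4 has made, the charge on C2 and the charge on C5, all at the transition state.

The separated products are the next thing to compare: the reaction energy in electronic energy between the separate, relaxed molecules of the two sides at ωB97M-V/def2-TZVP//B3LYP-D3(BJ)/def2-SVP in the gas phase on the E-alkene path, 14.4 kcal/mol, is lower than that on the Z-alkene path, 17.5 kcal/mol. The pair of barriers can also be read with the method used for the geometries: the barrier in electronic energy above the reactant at its lowest located minimum at B3LYP-D3(BJ)/def2-SVP in the gas phase on the Z-alkene path, 20.1 kcal/mol, is higher than that on the E-alkene path, 16.3 kcal/mol.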